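Notes to self on propene plus the methylated diaziridine. Start from the drawings. The alkene is `C[CH:5]=[CH2:2]`: C5 carries a methyl group and one hydrogen, C2 is the methylene end. The other molecule is `N1[N:7]([CH3:3])[CH2:1]1`, a ring of three atoms made of two nitrogens and the carbon C1. N7 is the ring nitrogen that bears the methyl group, whose carbon is C3, and H3 is one of the hydrogens on C3. The second ring nitrogen carries a hydrogen and stays bonded to C1 throughout. The product is `C[CH:5]([CH3:2])[CH2:1]N[N:7]=[CH2:3]`, an open chain.

Bookkeeping of the bonds. C5-C1 forms and C2-H3 forms. C3-H3 breaks and C1-N7 breaks, so the small ring opens. C3-N7 rises to a double bond, and C5-C2 drops to a single bond. The reacting atoms H3, C3, N7, C1, C5 and C2 make a ring of six atoms at the transition state.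

What would one say from the drawings alone? The forecaster reasoned that opening the small ring at C1-N7 should cost little. It mistakenly thought that H3 sits in an ordinary unactivated bond to carbon, when that bond is in fact alpha to the nitrogen N7, and it thought that propene should be a poor taker of hydrogen. The forecaster expected the hydrogen transfer to be the costly part and expected C5-C1 to change before C3-H3. From that sequence the forecaster inferred that the transition state would be late, and that the path would run in two stages within one barrier. The barrier was expected to be high, though the forecaster thought that ring opening should keep it below that of a comparable transfer across an ordinary sigma bond.

Now along the path. Conventions once: what follows is electronic energy at B3LYP-D3(BJ)/def2-SVP in the gas phase wherever nothing else is named, with each barrier counted from the complex of the two partners; bond orders are Wiberg bond orders in the IAO basis and charges are IAO charges.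

The place to look is the top of the profile, with all four bonds that form or break set side by side: at 44% of the stretch of the path in which the bonds change the electronic energy at B3LYP-D3(BJ)/def2-SVP in the gas phase is 62.1 kcal/mol above the complex of the two partners, with C2-H3 at 1.35 Å (bond order 0.48), C5-C1 at 2.28 Å (0.40), C3-H3 at 1.38 Å (0.45), C1-N7 at 1.83 Å (0.53). On the location of the saddle point, the blind forecast that the transition state would be late does not hold: judged by how far the bond changes have come, the transition state is central. For the hydrogen in flight between its two carbons, C3-H3 and C2-H3 are about equally far along at the transition state.

Which bond moves when? The blind forecast that C5-C1 would change before C3-H3 along the path has the numbers leaning against it: the bond orders put C3-H3 ahead, though not by enough on every measure for a firm call. As for the outline of the path, the forecast that the path would run in two stages does not hold: the path has a single stage.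

Next I want a point on the product side, to see where C1 stands relative to N7 and to C5 once H3 has reached C2: at 76% of the stretch of the path in which the bonds change the electronic energy at B3LYP-D3(BJ)/def2-SVP in the gas phase is 37.0 kcal/mol above the complex of the two partners, with C2-H3 at 1.12 Å (bond order 0.87), C5-C1 at 2.13 Å (0.80), C3-H3 at 1.77 Å (0.08), C1-N7 at 2.02 Å (0.11).

How high is the climb? The path itself has a barrier of 62.1 kcal/mol in electronic energy above the complex of the two partners at B3LYP-D3(BJ)/def2-SVP in the gas phase. A single-point energy on the same geometry yields a barrier of 70.6 kcal/mol in electronic energy above the complex of the two partners at ωB97M-V/def2-TZVP//B3LYP-D3(BJ)/def2-SVP in the gas phase. Regarding the height, the blind forecast of 36.0 kcal/mol for the barrier in electronic energy above the complex of the two partners at B3LYP-D3(BJ)/def2-SVP in the gas phase came out 26.1 kcal/mol too low.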